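Two bonds change in `N#CCC[CH2:2][N+:4]#[C-:9]>>N#CCC[CH2:2][C:9]#[N:4]`: C2-C9 forms and C2-N4 breaks, in the same step. Both of them meet at C2, a methylene carbon. N4 and C9 are the two atoms of one isocyano group, so the whole change lies at the point where that group is attached to the chain.

What is bonded to what at the start? In `[C-:9]#[N+:4][CH2:2]CCC#N` a chain of three methylene groups runs from a cyano group at one end to the isocyano group at the other. C2 is the methylene carbon at the isocyano end, and it holds N4. N4 carries a formal positive charge and C9, the terminal atom, a formal negative charge. A triple bond joins these two atoms.

What stands at the end? In `N#CCC[CH2:2][C:9]#[N:4]` the same chain of three methylene groups carries a cyano group at each end. C2 now holds C9, and N4 is the terminal atom. Both atoms are formally neutral here, so the pair of formal charges of the reactant is gone as drawn. The triple bond between the two atoms stands on both sides of the arrow.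

Which atoms keep their neighbours? Every atom outside the labelled three does, and no bond changes at the far end of the chain. Reactant and product are isomers: the same atoms, with two of them in swapped order. The two ends of the product are alike as drawn, so once the labels are removed the new cyano group and the old one look identical.

Each number in a solvent rests on single points at the gas-phase geometries, in electronic energy at B3LYP-D3(BJ)/def2-SVP, and is set against the gas phase; the barrier is counted from the minimum at the reactant end of the path; up to 0.5 kcal/mol counts as about the same.

The calculation finds a barrier of 43.4 kcal/mol in the gas phase.

C2 bears two hydrogens on both sides of the arrow.

With the conductor-like model, acetonitrile raises the barrier by 0.7 kcal/mol; toluene raises it by 0.4 kcal/mol: the second counts as about the same as in the gas phase.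

Two methylene groups separate C2 from the cyano group at the far end.

With SMD, acetonitrile leaves the barrier unchanged to the tenth of a kcal/mol; toluene lowers it by 0.1 kcal/mol: both count as about the same as in the gas phase.

The two continuum models part most for acetonitrile: SMD gives a barrier 0.7 kcal/mol lower than the conductor-like model.

Both sides of the arrow show an open chain.

The charges are IAO charges.

The labelled atoms are C2, the methylene carbon at the end of the chain, and N4 and C9, the two atoms of the isocyano group; C2-C9 forms between C2 and C9, and C2-N4 breaks between C2 and N4.

The labelled atoms bear about as much charge, whatever its sign, at the transition state as at the reactant end of the path.

Take 100 steps computed alike whose labelled atoms bear about as much charge, signs aside, at the transition state: acetonitrile in the conductor-like model lowers the barrier in 51 of them, leaves it about the same in 33 and raises it in 16; this step is among the 16 with the higher barrier; in SMD acetonitrile leaves this step's barrier about the same.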